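On the left of `C[c:1]1oc(=O)[cH:2][cH:7][cH:8]1.CS[C:3]#[CH:9]>>CS[C:3]1=[CH:9][C@:1]2(C)OC(=O)[C@H:2]1[CH:7]=[CH:8]2`, a methyl group and the ring oxygen sit on C1, and a hydrogen and the ring carbonyl carbon sit on C2.

As drawn, from left to right, this step is a Diels-Alder reaction of a 2-pyrone with an alkyne.

What does the alkyne bring to the reacting atoms? C3 carries a methylsulfanyl group, and C9 carries a hydrogen at the terminal end of the triple bond.

Which bonds join the two molecules? Two bonds form: C2-C3 forms between the ring carbon beside the carbonyl and the sulfur-bearing alkyne carbon, and C1-C9 forms between the methyl-bearing ring carbon and the terminal alkyne carbon.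

What becomes of the bonds between these atoms? C3-C9 is a triple bond in the alkyne and a double bond in the product. Within the pyrone ring, C7-C8 rises to a double bond, C2-C7 drops to a single bond, and C8-C1 drops to a single bond.

What does the product look like at C1 and C2? Both are bridgeheads of a bicyclic lactone, and three two-atom bridges link them: C3 and C9, C7 and C8, and the ring oxygen with the carbonyl carbon.

The level is B3LYP-D3(BJ)/def2-SVP throughout, and the kind of energy is electronic; a solvent model enters by single points alone, on the geometries optimised in the gas phase; the zero of every barrier is the separated molecules.

This step's barrier is 17.7 kcal/mol in the gas phase and 18.2 kcal/mol in a conductor-like polarizable continuum model of toluene: the change of medium shifts the barrier by +0.5 kcal/mol.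

Among the steps counted for the class, 389 in all, the barrier shifts by a median of +0.7 kcal/mol, in eight of ten steps by +0.3 kcal/mol to +1.2 kcal/mol; this step belongs to those counted and lies within that span.

Should a further step of the class come up, the estimate of the barrier in the conductor-like model of toluene is the value in the gas phase plus 0.7 kcal/mol, plus or minus 0.5 kcal/mol (so far does the span reach from its median); the margin speaks of the shift alone and leaves open whether the continuum model is right; the margin of this class is larger than half of its median shift (0.5 kcal/mol against 0.7 kcal/mol): in eight of ten counted steps the barrier shifts the same way, by +0.3 kcal/mol at one end and +1.2 kcal/mol at the other.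

For the step at hand, 17.7 kcal/mol plus 0.7 kcal/mol gives 18.4 kcal/mol, while the conductor-like model of toluene gives 18.2 kcal/mol, and that leaves 0.2 kcal/mol, inside the margin; with nothing added the gap would be 0.5 kcal/mol.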